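For the step `C[C@@:2]1([CH:7]=O)[CH:6]=[CH:5][CH:3]=[C:9]1C1CCCC1>>C[C:2]1=[CH:6][CH:5]=[CH:3][C@:9]1(C1CCCC1)[CH:7]=O`, what does the transition state look like and how high is the barrier?

The forecaster could see the two structures and the bonds that change, along with the level and the medium. It could see no number of the calculation: no energy, no length, no bond order. In the drawing, C2 is a saturated ring carbon that carries the methyl group and the formyl carbon C7, and its neighbour C9 carries the cyclopentyl group. C6, C5 and C3 are the ring carbons that complete the path between them, each with one hydrogen. C7-C2 breaks and C7-C9 forms. In the same step, C2-C6 and C3-C5 rise to double bonds, while C9-C3 and C5-C6 drop to single bonds. C2 thus ends as a doubly bonded ring carbon with the methyl group, and C9 as the saturated carbon with both the cyclopentyl and the formyl groups. As drawn, from left to right, this step is a [1,5]-sigmatropic shift of an acyl group around a cyclopentadiene ring.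

The forecaster pictured C7 bridging C2 and C9 in the transition state. It reasoned that the carbonyl group could take up electron density from the diene in that bridged arrangement. The forecaster reasoned that the migrating carbon would keep bonding to both ring carbons at once. A formyl group should therefore meet a barrier well below that of a migrating alkyl group, and close to or a little under that of a hydrogen shift on the same ring. From that comparison the forecaster inferred a definite value for the barrier. The forecaster thought that methyl and cyclopentyl would stabilise the diene about equally. The forecaster judged the step to be close to neutral in energy, with the product slightly above the reactant. A step that balanced should have an essentially symmetric transition state. Both C7-C2 and C7-C9 should be stretched to roughly equal lengths. The forecaster reasoned, mistakenly, that a slightly less stable product would make the forming bond marginally the longer; by the Hammond postulate, a less stable product means a later transition state and a shorter forming bond. The forecaster concluded that the transition state would be central.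

Now the calculation, beginning with the migrating carbon at the saddle point. The optimised structure has a C7-C2 distance of 1.55 Å at the reactant end of the path and a C7-C2 distance of 1.86 Å at the transition state. The forecast of 2.12 Å for C7-C2 came out 0.26 Å too long. The bond to C9 shows a C7-C9 distance of 1.54 Å at the product end of the path and a C7-C9 distance of 1.87 Å at the transition state. The forecast of 2.20 Å for C7-C9 came out 0.33 Å too long. C7-C9 at the transition state, 1.87 Å, and C7-C2, 1.86 Å, are about the same.

Bond orders are Wiberg bond orders in the IAO basis and charges are IAO charges, at B3LYP-D3(BJ)/def2-SVP. At the saddle point the migrating carbon is held by C7-C9 with a bond order of 0.44 at the transition state and C7-C2 with a bond order of 0.46. Within the ring stand C2-C6 with a bond order of 1.27 and C3-C5 with a bond order of 1.43. Beside them stand C9-C3 with a bond order of 1.29 and C5-C6 with a bond order of 1.45.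

What of the look of the transition state as a whole? Along the path the bonds change in one stage. C7-C2 stands at 52% of its change in bond order at the transition state, and C7-C9 stands at 45% of its change in bond order. The two forming and breaking bonds have made 48% of their change in bond order on average, and the saddle point has a synchronicity of 0.93 at the transition state. The blind forecast that the transition state would be central holds: the transition state is central.

The remaining question is the height. Energies are given in enthalpy at PBE0-D3(BJ)/def2-TZVP//B3LYP-D3(BJ)/def2-SVP in the gas phase, unless something else is named, and a barrier is counted from the reactant at its lowest located minimum. The step as a whole has a -0.8 kcal/mol reaction energy in enthalpy between the separate, relaxed molecules of the two sides at PBE0-D3(BJ)/def2-TZVP//B3LYP-D3(BJ)/def2-SVP in the gas phase. A surrounding medium comes next. Going from the gas phase to the SMD (solvation model based on density) continuum model of toluene at B3LYP-D3(BJ)/def2-SVP, in electronic energy, moves the barrier, counted from the reactant at its lowest located minimum, by 0.6 kcal/mol, which counts as about the same. Going from the gas phase to the SMD (solvation model based on density) continuum model of acetonitrile at B3LYP-D3(BJ)/def2-SVP, in electronic energy, moves the barrier, counted from the reactant at its lowest located minimum, by 0.8 kcal/mol, which counts as about the same. Last comes the climb itself. With the saddle point and the minima on both sides kept as optimised at B3LYP-D3(BJ)/def2-SVP, the barrier in enthalpy above the reactant at its lowest located minimum in the gas phase comes to 12.5 kcal/mol at B3LYP-D3(BJ)/def2-SVP, 12.4 kcal/mol at B3LYP-D3(BJ)/6-31G(d), 12.4 kcal/mol at B3LYP-D3(BJ)/def2-TZVP, 13.1 kcal/mol at ωB97X-D/6-311+G(d,p) and 9.7 kcal/mol at PBE0-D3(BJ)/def2-TZVP. The blind forecast of 23.0 kcal/mol for the barrier in enthalpy above the reactant at its lowest located minimum at PBE0-D3(BJ)/def2-TZVP//B3LYP-D3(BJ)/def2-SVP in the gas phase came out 13.3 kcal/mol too high.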